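`C[C:2](=[O:8])[N:7](Cc1ccccc1)[SiH3:4]>>C/[C:2]([O:8][SiH3:4])=[N:7]\Cc1ccccc1`

`CC[N:7]([SiH3:4])[C:2](C)=[O:8]>>CC/[N:7]=[C:2](\C)[O:8][SiH3:4]`

The two reactions shown share their class: either one, taken from left to right as drawn, is a 1,3-shift of a silyl group from nitrogen to oxygen.

The single change between the two reactions is the group on N7: a benzyl group in the benzyl member, an ethyl group in the ethyl member. The left-hand side of each reaction is an amide with the silyl group on its nitrogen, N7. The right-hand side is a silyl imidate, with the silyl group on the oxygen, O8. The same labelled atoms carry the change in the two members. Si4-O8 forms and Si4-N7 is lost. N7-C2 rises to a double bond, and C2-O8 drops to a single bond. The varied group sits directly on N7, an atom whose bonds change, on each side of each reaction. It is attached there through a methylene carbon in either member. On the left-hand side N7 holds three single bonds, to Si4, to C2 and to that methylene carbon; on the right-hand side it holds the double bond to C2 and the single bond to the methylene carbon. The phenyl ring of the benzyl member and the methyl carbon of the ethyl member stand further off, each attached to that methylene carbon.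

The four numbers rest on the structures optimised at B3LYP-D3(BJ)/def2-SVP, on which the harmonic frequencies are computed at the same level; neither the level nor the medium changes: each number is a reaction energy at B3LYP-D3(BJ)/def2-SVP in the gas phase; right-hand side less left-hand side, taken between the reactant and the product, each at its lowest located minimum: that is either member's reaction energy; reaction energies are ranked with their signs, the more negative being the lower, and not ranked at 1.0 kcal/mol or less apart; in the free energies the temperature is 298.15 K and each molecule is an ideal gas at 1 atm.

In electronic energy the reaction energy of the benzyl member is 6.8 kcal/mol and that of the ethyl member 5.8 kcal/mol; neither is named as the lower, since 1.0 kcal/mol is too close to call.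

Taken in free energy, the reaction energy is 6.2 kcal/mol in the benzyl member's case and 4.5 kcal/mol in the ethyl member's; the two differ by 1.7 kcal/mol, with the ethyl member the lower.

On paper, the ethyl member's reaction forwards and the benzyl member's backwards add up to an exchange, whose energy is the ethyl member's reaction energy less the benzyl member's.

The shifts from electronic energy to free energy are -0.6 kcal/mol (the benzyl member) and -1.3 kcal/mol (the ethyl member): the difference goes from -1.0 kcal/mol to -1.7 kcal/mol, a change of 0.7 kcal/mol.

The count for this class covers 216 pairs built from 160 reactions: one reaction energy shifts by 0.9 kcal/mol and a pair's difference by 0.5 kcal/mol (median sizes); in eight pairs out of ten the difference changes by 1.0 kcal/mol at most; a lower member can be named in electronic energy in 95 pairs: in free energy the same member is lower in 66, the other in none, and the call is too close in 29; this pair was itself counted.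

If the pair is a new one of this class, the difference in electronic energy serves as the estimate in free energy, to within 1.0 kcal/mol eight times out of ten; in 66 of the 95 ranked pairs the lower member stays the same; for a single reaction energy the median shift is 0.9 kcal/mol, above the difference's 0.5 kcal/mol yet under two times that; what is measured is the change of the kind of energy, not the error of the harmonic treatment.

Held against that rule, this pair's difference changes by 0.7 kcal/mol, within the rule's 1.0 kcal/mol; the call is too close in electronic energy; in free energy the lower reaction energy belongs to the ethyl member.

How often such an estimate holds was counted on some computed cases of the class; for further cases it may hold less often.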